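Picture what the forecaster had to work with. It could see the two drawn structures, the list of bonds that change, and the method that was going to be applied. It could see no energy, no distance, no bond order. You are in the same position for the next few minutes, so look at the molecule with me.

The reactant is `C[C@H:5]([C:9]#[CH:1])[CH2:8][C:7]#[N:4]`. C5 is a saturated carbon that carries a methyl group, the alkyne through C9, and a methylene carbon, C8, which leads on to the cyano group, C7 and N4. The product is `C[C@@H:5]1[CH:1]=[C:9]1[N:4]=[C:7]=[CH2:8]`. What has happened? C5-C8 breaks. C5-C1 forms. The product holds a three-membered ring made of C5, C1 and C9. N4-C9 forms. The chain of N4, C7 and C8 now hangs on C9 through its nitrogen end. In the drawing C9-C1 drops to a double bond, C7-N4 drops to a double bond and C8-C7 rises to a double bond. The reacting atoms form a ring of six atoms at the transition state.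

How did the forecaster reason from that? The forecaster argued that cleaving a carbon-carbon single bond at a saturated carbon would be costly, and it thought that the methyl group would lend only weak support to whatever character develops on that carbon. It reasoned that bending the alkyne into a small unsaturated ring and bending the cyano group into a cumulated chain should both add to the price. The forecaster concluded that the product should lie above the reactant in energy, and it inferred that the transition state should therefore look like the product. The forecaster expected the new ring bond to be clearly bonding though still longer than its final length. It expected the breaking bond to be stretched beyond bonding distance. For the barrier it guessed a value of the kind that rearrangements would show when they build such a ring while cutting a strong single bond.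

Now to the optimised saddle point. It has a single imaginary frequency of 591i cm-1, and along the path the bonds change in one stage. Which distance do you want to know about? Take the ring-closing bond. The saddle-point geometry shows C5-C1 measuring 2.20 Å at the transition state, against C5-C1 measuring 1.53 Å at the product end of the path. On that distance, the blind forecast of 2.05 Å for C5-C1 at the transition state is 0.15 Å shorter than the calculated value and counts as a hit.

Next, the bond that lets the methylene carbon go. It starts as C5-C8 measuring 1.55 Å at the reactant end of the path, and the calculation finds C5-C8 measuring 2.32 Å at the transition state. The forecast of 2.15 Å for C5-C8 is 0.17 Å shorter than the calculated value. The third contact appears as N4-C9 measuring 1.64 Å.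

Distances are one gauge; bond orders are another. A word on conventions here: the charges are IAO charges and the bond orders are of Wiberg's kind, in the IAO basis, at B3LYP-D3(BJ)/def2-SVP. How far has each bond come? For the ring bond, C5-C1 has covered 47% of the way to its product bond order at the transition state. For the nitrogen contact, N4-C9 has covered 62% of the way to its product bond order, and for the bond to the methylene carbon, C5-C8 has covered 65% of the way to its product bond order. You can also ask for the overall figure: on average the three forming and breaking bonds stand at 58% of their change in bond order. The same analysis assigns a synchronicity of 0.91 at the transition state. Where along the path does that place the saddle point? The blind forecast that the transition state would be late does not hold: the transition state is central.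

That leaves the energies, and you need to know how they are counted: the level is ωB97M-V/def2-TZVP//B3LYP-D3(BJ)/def2-SVP in the gas phase and the energies are given in electronic energy, unless something else is named; a barrier is counted from the minimum at the reactant end of the path. Between the two minima the computation yields a reaction energy of 45.3 kcal/mol in electronic energy between the minima at the two ends of the path at ωB97M-V/def2-TZVP//B3LYP-D3(BJ)/def2-SVP in the gas phase. And how high is the climb? Two other functionals can be heard beforehand. One gives a barrier in electronic energy above the minimum at the reactant end of the path at B3LYP-D3(BJ)/def2-SVP in the gas phase that comes to 90.0 kcal/mol. Another gives a barrier in electronic energy above the minimum at the reactant end of the path at M06-2X/def2-TZVP//B3LYP-D3(BJ)/def2-SVP in the gas phase that comes to 99.1 kcal/mol. The reference value is a barrier in electronic energy above the minimum at the reactant end of the path at ωB97M-V/def2-TZVP//B3LYP-D3(BJ)/def2-SVP in the gas phase that comes to 99.6 kcal/mol. As for the height, the blind forecast of 72.0 kcal/mol for the barrier in electronic energy above the minimum at the reactant end of the path at ωB97M-V/def2-TZVP//B3LYP-D3(BJ)/def2-SVP in the gas phase lies 27.6 kcal/mol under the calculated value.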